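`C[N-:9][N+:7]#[C:3]c1cc(F)cc(F)c1.FC(F)(F)[N:1]=[CH2:6]`

Five atoms make up the ring in which the bonds change, C3, N7, N9, C6 and N1, and the reaction that closes it is drawn as `C[N-:9][N+:7]#[C:3]c1cc(F)cc(F)c1.FC(F)(F)[N:1]=[CH2:6]>>C[N:9]1[N:7]=[C:3](c2cc(F)cc(F)c2)[N:1](C(F)(F)F)[CH2:6]1`. The step drawn here, read from left to right, is a 1,3-dipolar cycloaddition of a nitrile imine to an imine. In this case, partner A is `C[N-:9][N+:7]#[C:3]c1cc(F)cc(F)c1`, which bears C3, N7 and N9, and partner B is `[CH2:6]=[N:1]C(F)(F)F`, which bears N1 and C6.

Start with what sits on these atoms. C3 carries a phenyl ring with two fluorine atoms and N9 carries a methyl group, while N7 between them carries no group. In partner B, N1 bears the trifluoromethyl group and C6 is a methylene end. Two bonds have to form, C3-N1 and N9-C6, and each joins one partner to the other. Within partner A, C3-N7 drops from the triple bond as drawn to a double bond; within partner B, N1-C6 drops to a single bond. N9-N7 is drawn single on both sides.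

Several things stay open from the drawing alone. How long are the two new bonds at the saddle point, and how far has each come? Where does that point lie between the two ends of the path? Which partner gives electrons, and what does it cost to bend each one into shape? How high is the barrier, and where does the step end?

Begin with the geometry. The optimised structure has C3-N1 at 2.37 Å and N9-C6 at 2.17 Å at the transition state. The closed ring shows C3-N1 measuring 1.44 Å at the product end of the path and N9-C6 measuring 1.46 Å. For the bond changes, the bond orders are of Wiberg's kind, in the IAO basis and the charges are IAO charges, at B3LYP-D3(BJ)/def2-SVP. The saddle point carries C3-N1 with a bond order of 0.18 at the transition state and N9-C6 with a bond order of 0.31. The three bonds that the partners bring along show C3-N7 with a bond order of 2.14, N1-C6 with a bond order of 1.61 and N9-N7 with a bond order of 1.39. As for progress, C3-N1 has covered 17% of the way to its product bond order, and N9-C6 has covered 29% of the way to its product bond order. On average the two forming bonds stand at 23% of their change in bond order, and the calculation adds a synchronicity of 0.73 at the transition state. As for the place on the path, the saddle point is early.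

Which partner gives electrons? Partner A has given up 0.18 e of charge at the transition state, and partner B has taken up 0.18 e of charge at the transition state. Of the two frontier pairings, the gap from the HOMO of partner A to the LUMO of partner B at B3LYP-D3(BJ)/def2-SVP, 4.4 eV, is smaller than the gap from the HOMO of partner B to the LUMO of partner A at B3LYP-D3(BJ)/def2-SVP, 6.6 eV.

Turning to energies, what follows is electronic energy at ωB97M-V/def2-TZVP on geometries from B3LYP-D3(BJ)/def2-SVP in the gas phase, with each barrier counted from the separated molecules, wherever nothing else is named. Bending the partners into shape has a price: the electronic distortion energy of partner A at B3LYP-D3(BJ)/def2-SVP in the gas phase, 10.5 kcal/mol, is larger than that of partner B, 5.1 kcal/mol. Against this cost stands an electronic interaction energy of -22.6 kcal/mol between the two distorted partners at the transition state at B3LYP-D3(BJ)/def2-SVP in the gas phase.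

How high is the barrier? The calculation gives a -3.1 kcal/mol barrier at ωB97M-V/def2-TZVP//B3LYP-D3(BJ)/def2-SVP in the gas phase, in electronic energy, above the separated molecules. In the calculation the climb comes out as a 3.5 kcal/mol barrier at ωB97M-V/def2-TZVP//B3LYP-D3(BJ)/def2-SVP in the gas phase, in electronic energy, above the complex of the two partners. The minus sign means that the saddle point lies below the separated molecules, which first bind to a complex 6.6 kcal/mol below them. Where does the step end? The closed ring stands at the end of the path with a -65.4 kcal/mol reaction energy at ωB97M-V/def2-TZVP//B3LYP-D3(BJ)/def2-SVP in the gas phase, in electronic energy, between the separate, relaxed molecules of the two sides.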